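`CC(=O)/[CH:5]=[CH:4]/[CH:9]=[CH2:1].Fc1cccc([CH:6]=[O:8])c1`

An acetyl group sits on C5, at one end of the four-carbon chain C5, C4, C9, C1 in `CC(=O)/[CH:5]=[CH:4]/[CH:9]=[CH2:1]`. The other end, C1, is a bare methylene end. In `Fc1cccc([CH:6]=[O:8])c1`, the aldehyde carbon C6 carries a fluorinated aryl ring and is double-bonded to O8. The reaction as drawn is `CC(=O)/[CH:5]=[CH:4]/[CH:9]=[CH2:1].Fc1cccc([CH:6]=[O:8])c1>>CC(=O)[C@H:5]1[CH:4]=[CH:9][CH2:1][C@H:6](c2cccc(F)c2)[O:8]1`.

As drawn, from left to right, this step is a hetero-Diels-Alder reaction of a diene with a heterodienophile.

What must change? Two bonds form, C1-C6 and C5-O8. C9-C4 rises to a double bond, while C1-C9, C4-C5 and C6-O8 each drop to a single bond. The product holds a ring of six atoms, one of them oxygen.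

What should the structures lead one to expect? The forecaster reasoned that the acetyl group would withdraw electron density from the diene. It thought that the aryl ring and the carbonyl would leave the aldehyde electron-poor as well. Neither partner would then be enriched, and the frontier orbitals should match poorly. The forecaster concluded that the thermal step would be hard going without a catalyst. On the energy of the step, the forecaster thought that gaining two sigma bonds for two pi bonds would pay. The forecaster expected three losses to erode that gain: the acetyl group would lose conjugation with the diene, the aldehyde carbonyl would lose conjugation with the aryl ring, and a carbon-oxygen pi bond would be costly to give up.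

How high is the barrier? Energies are given in electronic energy at ωB97M-V/def2-TZVP//B3LYP-D3(BJ)/def2-SVP in the gas phase and a barrier is counted from the separated molecules, unless something else is named. The path computed for this step runs through the exo saddle point, though the endo one is lower in energy. The calculation gives a barrier of 27.1 kcal/mol at ωB97M-V/def2-TZVP//B3LYP-D3(BJ)/def2-SVP in the gas phase, in electronic energy, above the separated molecules. The blind forecast of 31.0 kcal/mol for the barrier in electronic energy above the separated molecules at ωB97M-V/def2-TZVP//B3LYP-D3(BJ)/def2-SVP in the gas phase was 3.9 kcal/mol too high.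

What happens to that number under other kinds of energy? Zero-point energy brings a barrier of 28.7 kcal/mol at ωB97M-V/def2-TZVP//B3LYP-D3(BJ)/def2-SVP in the gas phase, in electronic energy with zero-point energy, above the separated molecules. Enthalpy comes to a barrier of 27.9 kcal/mol at ωB97M-V/def2-TZVP//B3LYP-D3(BJ)/def2-SVP in the gas phase, in enthalpy, above the separated molecules. Free energy brings a barrier of 41.9 kcal/mol at ωB97M-V/def2-TZVP//B3LYP-D3(BJ)/def2-SVP in the gas phase, in free energy (harmonic, 1 atm), above the separated molecules. The treatment of low modes after Grimme places each vibration's entropy between that of a harmonic oscillator and that of a free rotor, closer to the rotor the softer the vibration, and keeps zero-point energy and enthalpy harmonic. That treatment yields a barrier of 43.2 kcal/mol at ωB97M-V/def2-TZVP//B3LYP-D3(BJ)/def2-SVP in the gas phase, in free energy (low modes after Grimme, 1 atm), above the separated molecules. The other standard state yields a barrier of 40.0 kcal/mol at ωB97M-V/def2-TZVP//B3LYP-D3(BJ)/def2-SVP in the gas phase, in free energy (harmonic, 1 M), above the separated molecules, and with the low modes treated as above, a barrier of 41.3 kcal/mol at ωB97M-V/def2-TZVP//B3LYP-D3(BJ)/def2-SVP in the gas phase, in free energy (low modes after Grimme, 1 M), above the separated molecules.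

How much hangs on the level of theory? With the saddle point and the minima on both sides kept as optimised at B3LYP-D3(BJ)/def2-SVP, the barrier in electronic energy above the separated molecules in the gas phase comes to 22.6 kcal/mol at B3LYP-D3(BJ)/def2-SVP, 31.5 kcal/mol at B3LYP/6-31G(d), 23.8 kcal/mol at M06-2X/6-31G(d), 27.1 kcal/mol at M06-2X/def2-TZVP and 27.1 kcal/mol at ωB97M-V/def2-TZVP. Taken against the geometry's own level, from B3LYP-D3(BJ)/def2-SVP to B3LYP/6-31G(d)//B3LYP-D3(BJ)/def2-SVP the barrier, counted from the separated molecules, rises by 8.9 kcal/mol; both barriers are in electronic energy in the gas phase. In the same comparison, from B3LYP-D3(BJ)/def2-SVP to M06-2X/6-31G(d)//B3LYP-D3(BJ)/def2-SVP the barrier, counted from the separated molecules, rises by 1.2 kcal/mol; both barriers are in electronic energy in the gas phase. Last in that comparison, from B3LYP-D3(BJ)/def2-SVP to M06-2X/def2-TZVP//B3LYP-D3(BJ)/def2-SVP the barrier, counted from the separated molecules, rises by 4.5 kcal/mol; both barriers are in electronic energy in the gas phase.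

Where does the step lead? The path ends with a reaction energy of -18.5 kcal/mol at ωB97M-V/def2-TZVP//B3LYP-D3(BJ)/def2-SVP in the gas phase, in electronic energy, between the minima at the two ends of the path. The geometry's own level has a reaction energy of -13.4 kcal/mol at B3LYP-D3(BJ)/def2-SVP in the gas phase, in electronic energy, between the minima at the two ends of the path. The step has a reaction energy of -22.4 kcal/mol at ωB97M-V/def2-TZVP//B3LYP-D3(BJ)/def2-SVP in the gas phase, in electronic energy, between the separate, relaxed molecules of the two sides. The blind forecast of -12.0 kcal/mol for the reaction energy in electronic energy between the separate, relaxed molecules of the two sides at ωB97M-V/def2-TZVP//B3LYP-D3(BJ)/def2-SVP in the gas phase was 10.4 kcal/mol too high.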